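`C[C:3]1(/[C:7](N)=[N:2]/N)C[CH2:5]1`

Note to self on this ring expansion. C3 carries a methyl group and the side-chain carbon C7. C7 bears an amino group and is double-bonded to N2, and N2 bears an amino group of its own. C5 is a ring methylene bonded to C3.

The step as drawn: `C[C:3]1(/[C:7](N)=[N:2]/N)C[CH2:5]1>>C[C:3]1=[C:7](N)[N:2](N)[CH2:5]C1`.

The reactant holds a three-membered ring and the product a five-membered ring. C5-N2 forms and C3-C5 breaks, while C3-C7 rises to a double bond and C7-N2 drops to a single bond.

From these groups the forecaster reasoned that the amino group on C7 would push electron density toward N2. The forecaster expected that density to make N2 a better nucleophile and to stabilise positive charge building at C5. It reasoned that C3-C5 would stretch first and that C5-N2 would form as the transition state was passed. The transition state should sit midway between the two ends, with the old bond largely broken and the new bond partly made. The forecaster reasoned that donor stabilisation of a dipolar transition structure would help lower the barrier. One smooth stage through a single saddle was expected, with no shelf.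

Now the path. Energies are given in electronic energy at B3LYP-D3(BJ)/def2-SVP in the gas phase, unless something else is named, and a barrier is counted from the minimum at the reactant end of the path. Also, by bond order is meant the Wiberg bond order in the IAO basis.

The atoms to watch are C5, N2 and C3: 1% into the stretch of the path in which the bonds change, the electronic energy at B3LYP-D3(BJ)/def2-SVP in the gas phase stands at 20.1 kcal/mol above the minimum at the reactant end of the path; C5-N2 is 2.58 Å long (bond order 0.04), C3-C5 is 1.68 Å long (0.89).

Where does the transition state lie? The transition state comes at 42% of the stretch of the path in which the bonds change. The blind forecast that the transition state would be central holds: judged by how far the bond changes have come at the transition state, 41% on average (under 40% early, over 60% late), the transition state is central; the per cent of the stretch says where it lies on the way, which is another measure.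

How high is the saddle? The calculation gives a barrier in electronic energy above the minimum at the reactant end of the path at ωB97M-V/def2-TZVP//B3LYP-D3(BJ)/def2-SVP in the gas phase that comes to 62.0 kcal/mol. The path's own profile has a barrier in electronic energy above the minimum at the reactant end of the path at B3LYP-D3(BJ)/def2-SVP in the gas phase that comes to 53.8 kcal/mol. The blind forecast of 32.0 kcal/mol for the barrier in electronic energy above the minimum at the reactant end of the path at B3LYP-D3(BJ)/def2-SVP in the gas phase came out 21.8 kcal/mol too low.

Do C3-C5 and C5-N2 change together or one after the other? The blind forecast that C3-C5 would change before C5-N2 along the path holds: along the path C5-N2 lags behind C3-C5. C3-C5 is half changed at 40% of the stretch of the path in which the bonds change, and C5-N2 is half changed at 58% of that stretch. At the transition state, C5-N2 is less advanced than C3-C5.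

On the form of the whole path: the blind forecast that the path would run in one stage holds: along the path the bonds change in one stage.

The same two bonds, C5-N2 and C3-C5, once more: 97% into the stretch of the path in which the bonds change, the electronic energy at B3LYP-D3(BJ)/def2-SVP in the gas phase stands at 13.5 kcal/mol above the minimum at the reactant end of the path; C5-N2 is 1.64 Å long (bond order 0.89), C3-C5 is 2.33 Å long (0.02).

At 97% of that stretch the path is not yet at its end: the energy there lies 21.9 kcal/mol above the minimum at the product end of the path. The step carries a reaction energy of -8.4 kcal/mol in electronic energy between the minima at the two ends of the path at B3LYP-D3(BJ)/def2-SVP in the gas phase.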